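On first sight of `CCCCC#Cc1cncc(OC[C@@H]2CCC[N@@H+:9]2[C@](Oc2ccccc2)(OC(C)(C)C)[O-:8])c1.c1[nH:7][c:5](=[O:6])ccc1>>C1C[N:9]([C@](OC(C)(C)C)([OH:8])Oc2ccccc2)[C@H](COc2cncc(C#CCCCC)c2)C1.c1[n:7][c:5](ccc1)[OH:6]`, the forecaster thought the pyridone would bridge the two charged atoms of the substrate. The change drawn is a proton relay via 2-pyridone which converts a zwitterionic tetrahedral adduct into the neutral form. As drawn, the substrate bears H9 on the positive N9 and a negative O8 on the carbon attached to N9, and the pyridone bears H7 on N7 and O6 on C5. O8-H7 and H9-O6 form; N9-H9 and N7-H7 break. What has to be known about this step? Three things: how high its barrier stands, and how long each of the two breaking bonds is at the transition state.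

What could one say from the structures alone? The forecaster reasoned that separated charges on nearby atoms would be very unfavourable. It expected O8 to be tightly bound to H7 in the reactants, and it expected the same of H9 and O6. Contacts that short should leave a barrier made up mostly of the cost of compressing the array and tuning the heavy atoms. On the bonds, the forecaster reasoned that O8 would be the strongest base present. It expected O8 to pull H7 off N7 first. That should leave charge on the pyridone and should make O6 basic enough to take H9 from N9. So N7-H7 should be clearly stretched at the saddle point, with H7 past the middle toward O8. N9-H9 should be less advanced and should be lengthened as well. The forecaster reasoned that N9 would be a fairly strong acid and that charge on O6 would drive the departure of H9.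

Each of these expectations needs a number. OrbMol v2 (a neural network potential) supplied geometries and energies. Throughout, counting starts at the path's first minimum, in gas-phase free energy (Grimme's treatment of low modes, 1 atm and 298 K), save where noted; at the reactant end the molecules form one complex.

How high, then, is the barrier? The step faces a barrier of 1.8 kcal/mol. The blind guess of 3.0 kcal/mol for the barrier lies 1.2 kcal/mol over the calculated value. And how do the two sides compare? The step has a -0.5 kcal/mol reaction energy, from the first minimum to the last, where the products lie together as one complex. The path was followed from a single starting conformer.

How far has each bond changed at the saddle point? Bond orders are Wiberg values, by GFN2-xTB. On the forming side the computation returns an O8-H7 bond order of 0.52 in the transition state and an H9-O6 bond order of 0.24. On the breaking side the same structure has an N9-H9 bond order of 0.64 and an N7-H7 bond order of 0.34. The carbonyl bond of the pyridone shows an O6-C5 bond order of 1.37.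

What distances go with the forming bonds? The products have an O8-H7 distance of 1.00 Å at the path's end and H9-O6 at 1.01 Å at the product end of the path. O8-H7 at the saddle, 1.14 Å, is shorter than H9-O6, 1.42 Å.

That leaves the two bonds that break. What is N9-H9 in the reactants, and what at the saddle point? The calculation yields an N9-H9 length of 1.05 Å at the start of the path and N9-H9 at 1.12 Å at the saddle. The forecast of 1.15 Å for N9-H9 is 0.03 Å longer than the calculated value. And N7-H7, the bond of the pyridone? Here the two structures give N7-H7 of length 1.05 Å at the path's start and N7-H7 at 1.36 Å at the saddle point. The forecast of 1.30 Å for N7-H7 is 0.06 Å shorter than the calculated value. The potential stands in for ωB97M-V/def2-TZVPD. The energy of the saddle point was lowered by three tenths of a kcal/mol, to match DFT on like steps.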